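Bond making and bond breaking here centre on cobalt and the alkene it holds: `[CoH:4]<-1(<-[C-:1]#[O+])(<-[P:3](C)(C)C)(<-[C-]#[O+])<-[CH2:5]=[CH:6]1c1c(C)c([nH]c(=O)n1COCCO)=O>>[Co:4](<-[C-:1]#[O+])(<-[C-]#[O+])(<-[P:3](C)(C)C)[CH2:5][CH2:6]c1n(COCCO)c([nH]c(=O)c1C)=O`. C6-H4 forms, and Co4-H4 and Co4-C6 pass into an agostic contact. What happens here is a hydride shift from cobalt to the inner carbon of a bound alkene. The metal carries the hydride H4 and holds the alkene C5-C6 side-on, and C6 bears a thymine ring whose ring nitrogen carries a hydroxyethoxymethyl group. The ligands of Co4 at the start include trimethylphosphine and two carbon monoxide ligands. The atoms that move are H4, which travels from Co4 to C6, and the alkene carbons, of which C5 ends as the alkyl carbon on Co4. A neural network potential named OrbMol v2 produced the energies and geometries; OrbMol v2 approximates ωB97M-V/def2-TZVPD, and a small network taught at this level on similar steps corrected geometries and energies alike. The drawing leaves matters open. How does the alkene lie against the metal-hydride bond? At the start the alkene lies across the line from Co4 to H4, and at the transition state it is still partly turned. Which ligand stands beside the hydride, and does it stay there? At the start P3 stands beside H4 on Co4, and at the end it still stands beside H4. What becomes of the metal's hold on the migrating hydrogen? It is not drawn, but at the end H4 and C6 are still held by Co4, an agostic contact. How far has the hydrogen travelled at the top? C6-H4 goes from 1.54 Å at the top to 1.14 Å at the finish. How do its old contacts with the metal respond? At the outset Co4-H4 is 1.47 Å, at the top 1.49 Å, at the finish 1.82 Å. At the outset Co4-C6 is 2.07 Å, at the top 2.06 Å, at the finish 2.25 Å. What happens to the alkene carbons? At the top C6-C5 comes to 1.43 Å; it is 1.40 Å at the outset and 1.52 Å at the finish, and at the top Co4-C5 is 2.00 Å, at the finish 1.94 Å. What do the other ligands on the metal do? At the top Co4-C1 comes to 1.78 Å; it is 1.81 Å at the outset and 1.75 Å at the finish. Co4-P3 goes from 2.16 Å through 2.20 Å at the top to 2.21 Å. What does the shift cost, and where does it end? The scale is gas-phase electronic energy, from the starting form. The path passes over a saddle point 14.1 kcal/mol above the start. One starting conformer lies behind the barrier. The second minimum sits 3.2 kcal/mol above the first, leaving 10.9 kcal/mol for the reverse step. Which spin state does the complex take? The complex was computed as a singlet throughout. One arrangement of the ligands was computed, and no other reactive group of the molecule was tested. Electronic energies include no zero-point energy, and a hydrogen moves in this step. Which carbon ends on cobalt was set by the drawing and not found by the calculation.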